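I have this step, `C1CC[CH2:1][C@@:9](C2OCCO2)([N+:5](=[O:2])[O-:3])C1>>[O:2]=[N:5][OH:3].C1CC[CH:1]=[C:9](C2OCCO2)C1`: what has to happen to its atoms, and what do the numbers for it tell me?

Let us begin with the bonds: H1-O3 forms, while H1-C1 and C9-N5 break.

The step drawn here, read from left to right, is a five-centre loss of nitrous acid from a nitroalkane.

Now read the two sides slowly. The left side holds one molecule, `[O:2]=[N+:5]([O-:3])[C:9]1(C2OCCO2)CCCC[CH2:1]1`, built on a six-membered carbon ring. Its reacting carbon C9 bears the nitro group through N5, and it has no hydrogen of its own. C9 also bears a dioxolane ring, attached through the carbon that stands between that ring's two oxygen atoms. Next to C9 in the six-membered ring lies C1, a methylene carbon, and H1 is one of its two hydrogens. The atoms that take part form a chain as drawn: O3, N5, C9, C1, H1. On the left, N5 has a formal positive charge and O3 a formal negative one.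

The right side holds two molecules. One is nitrous acid, `[O:2]=[N:5][OH:3]`, in which the former H1 is bonded to O3 and neither formal charge appears. The other is a cyclohexene, `[CH:1]1=[C:9](C2OCCO2)CCCC1`, in which C1-C9 rises to a double bond. C1 now has one hydrogen.

Both reaction energies are differences between the separate, relaxed molecules of the two sides, product side less reactant side; the geometries, the harmonic frequencies and the energies all come from one level, B3LYP-D3(BJ)/def2-SVP in the gas phase; in this class one molecule becomes two. The electronic reaction energy of this step, 27.0 kcal/mol, becomes 22.7 kcal/mol with zero-point energy: the correction amounts to -4.3 kcal/mol. The correction is a change in zero-point energy, the energy that every vibration keeps even at absolute zero: two molecules made from one have fewer vibrations together than the one had. Across all classes, over 8,144 computed steps in which one molecule becomes two (none larger than 24 non-hydrogen atoms), -3.8 kcal/mol is the median correction, and from -5.0 kcal/mol to -2.4 kcal/mol lie four in five; a step of an unknown class can go by this: take 3.8 kcal/mol off its electronic reaction energy, give or take 1.4 kcal/mol. -4.3 kcal/mol is the median correction of 66 counted steps of this one class; four in five of them lie from -4.7 kcal/mol to -3.8 kcal/mol; the step told here stands inside that range. To estimate the reaction energy with zero-point energy of a further step of this class, take 4.3 kcal/mol off its electronic reaction energy and allow 0.5 kcal/mol, that range's farthest reach from its median; the margins told here describe the correction's spread, not the reaction energy's accuracy. On this step the coarser rule gives 23.2 kcal/mol against 22.7 kcal/mol computed: 0.5 kcal/mol apart, inside the coarser rule's margin of 1.4 kcal/mol. With the class's median, 27.0 kcal/mol less 4.3 kcal/mol, the estimate for this step, 22.7 kcal/mol, meets the computed value to the tenth; the nearer estimate is the class's.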